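`O=[C:8]=[CH:4]/[CH:9]=[CH:3]\[CH:2]=[CH:5]\c1ccoc1`

To find the bonds that have to be made and broken, C8-C5 among them, you read the labelled reaction: `O=[C:8]=[CH:4]/[CH:9]=[CH:3]\[CH:2]=[CH:5]\c1ccoc1>>O=[C:8]1[CH:4]=[CH:9][CH:3]=[CH:2][C@H:5]1c1ccoc1`. The step drawn here, read from left to right, is a six-electron ring closure of a dienylketene to a cyclohexa-2,4-dienone.

What do you have on the left? You have an open chain of six carbons, in the order C8, C4, C9, C3, C2, C5, with the ketene at one end. C8 carries the oxygen through a double bond and is joined to C4 through a second double bond. Further along, C9-C3 and C2-C5 are drawn double, with the single bonds C4-C9 and C3-C2 between the double bonds.

And on the right? The same six carbons now make a ring of six atoms, with C8 as its ketone carbon. Which bond is new? C8-C5 forms and joins the two ends of the chain, so the ring closes. Does anything break? Nothing is cut outright: no atom leaves, and the product has the same atoms as the reactant. What changes is the order of five bonds. C8-C4 drops to a single bond, C9-C3 drops to a single bond, and C2-C5 drops to a single bond. C4-C9 rises to a double bond, and C3-C2 rises to a double bond. Count the carbon-carbon double bonds and you find three on the left and two on the right. The carbon-oxygen double bond on C8 stands on both sides.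

What does this step bear at its reacting atoms? C8 has its oxygen and no hydrogen. C5 carries one hydrogen and a furan ring, a ring of five atoms with one oxygen. The furan is attached through a ring carbon that is one atom removed from that oxygen. C4, C9, C3 and C2 each bear one hydrogen and nothing else, so the furan is the one substituent on the chain, and it stands at the end where the new bond closes. In the product, C5 sits right next to the carbonyl carbon C8. It holds a hydrogen, the furan, C2 and C8, four different groups, and it is drawn as a stereocentre with one configuration. The furan itself is drawn alike on both sides.

How far a bond has come means the share that it has made of its change in Wiberg bond order between the path's two ends; energies are electronic, at B3LYP-D3(BJ)/def2-SVP, in the gas phase, counted from the minimum at the reactant end of the path. The barrier comes to 6.5 kcal/mol, the reaction energy to -21.3 kcal/mol. At the saddle point C8-C5 measures 2.20 Å (bond order 0.28). There the forming bond has come 29% of its way; in its class, 94 steps computed alike, the median is 28% and eight of ten lie between 25% and 29%: this step lies at the upper edge of that span, within a point of its end. Up to a reaction energy of -28.2 kcal/mol, their median, these steps make up the more downhill half, with saddle points at a median of 27%; the other half at 28%: within a point of each other: in this class the two halves do not part; this step is of the less downhill half. Beside two other classes computed alike, from the most downhill on, each with its median reaction energy and the median of how far the bonds have come at its saddle points: a 1,3-dipolar cycloaddition of a nitrile imine to an alkyne, 149 steps: -107.9 kcal/mol, 15%; this step's class, 94 steps: -28.2 kcal/mol, 28%; a Nazarov cyclisation, 34 steps: -2.8 kcal/mol, 45%. On a next step of this step's class allow for 3 points to either side of the class's median: eight of ten or more of its steps lie within that.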